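Student: When this azide adds to this nitroalkene, which nitrogen ends up on which carbon?

Tutor: Let us begin with what both possible answers share. The two starting molecules are `N#Cc1ccc([N:6]=[N+:2]=[N-:3])cc1` and `C/[CH:4]=[CH:1]\[N+](=O)[O-]`. In the azide, N6 carries the ring with the cyano group, N2 stands in the middle and N3 is the free end of the chain. In the alkene, C1 carries the nitro group and C4 carries the methyl group. Whichever way the two molecules meet, N6 and N3 each take a new bond to one alkene carbon. Each product holds a ring of five atoms: N6, N2, N3, C1 and C4. A note on terms for what comes: the charges are IAO charges and the bond orders are of Wiberg's kind, in the IAO basis, at B3LYP-D3(BJ)/def2-SVP. On both paths C4-C1 drops to a single bond, and N6-N2 drops to a single bond as well.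

The fork lies in the pairing of the atoms. One path is `N#Cc1ccc([N:6]=[N+:2]=[N-:3])cc1.C/[CH:4]=[CH:1]\[N+](=O)[O-]>>C[C@H:4]1[N:6](c2ccc(C#N)cc2)[N:2]=[N:3][C@H:1]1[N+](=O)[O-]`. Here the nitro-bearing carbon goes to the terminal nitrogen: N6-C4 forms and N3-C1 forms. The other path is `N#Cc1ccc([N:6]=[N+:2]=[N-:3])cc1.C/[CH:4]=[CH:1]\[N+](=O)[O-]>>C[C@H:4]1[N:3]=[N:2][N:6](c2ccc(C#N)cc2)[C@H:1]1[N+](=O)[O-]`. Here the nitro-bearing carbon goes to the substituted nitrogen: N6-C1 forms and N3-C4 forms. Let us call them the terminal-nitrogen path and the substituted-nitrogen path. In the product of the terminal-nitrogen path, the nitro group stands on the carbon joined to N3 and the methyl group on the carbon joined to N6. In the other product these two places swap.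

Three questions stand open. How far apart are the reacting atoms at each saddle point? How high is each barrier? And in what do the two saddle points differ?

Take the terminal-nitrogen path. The reacting atoms form a ring of five atoms at its saddle point. The optimised structure has N6-C4 at 2.11 Å and N3-C1 at 2.12 Å at the transition state of the nitro-bearing carbon at terminal nitrogen path. The substituted-nitrogen path also has a ring of five reacting atoms at its saddle point. There the calculation finds N6-C1 at 2.16 Å and N3-C4 at 1.99 Å at the transition state of the nitro-bearing carbon at substituted nitrogen path.

Now for the height of each saddle point. Unless the sentence names something else, read every energy as electronic energy at ωB97M-V/def2-TZVP on geometries from B3LYP-D3(BJ)/def2-SVP in the gas phase and every barrier as measured from the separated molecules. Setting the two paths next to each other, the barrier in electronic energy above the separated molecules at ωB97M-V/def2-TZVP//B3LYP-D3(BJ)/def2-SVP in the gas phase on the nitro-bearing carbon at substituted nitrogen path, 18.9 kcal/mol, and that on the nitro-bearing carbon at terminal nitrogen path, 18.2 kcal/mol, are about the same. Put as a gap, the barrier in electronic energy above the separated molecules at ωB97M-V/def2-TZVP//B3LYP-D3(BJ)/def2-SVP in the gas phase of the nitro-bearing carbon at terminal nitrogen path and that of the nitro-bearing carbon at substituted nitrogen path lie 0.7 kcal/mol apart, which counts as about the same. For the verdict, the nitro-bearing carbon at terminal nitrogen path and the nitro-bearing carbon at substituted nitrogen path lie too close to name a winner.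

Next come the two products, `C[C@@H]1[C@H]([N+](=O)[O-])N=NN1c1ccc(C#N)cc1` and `C[C@H]1N=NN(c2ccc(C#N)cc2)[C@H]1[N+](=O)[O-]`. The reaction energy in electronic energy between the separate, relaxed molecules of the two sides at ωB97M-V/def2-TZVP//B3LYP-D3(BJ)/def2-SVP in the gas phase on the nitro-bearing carbon at substituted nitrogen path, -33.8 kcal/mol, is lower than that on the nitro-bearing carbon at terminal nitrogen path, -28.3 kcal/mol.

Now back to the saddle points, one question at a time. Where on the path do they stand? The transition state is early in both paths. What do the two new bonds look like within each path? N6-C4 at the transition state of the nitro-bearing carbon at terminal nitrogen path, 2.11 Å, and N3-C1, 2.12 Å, are about the same, and N6-C4 and N3-C1 are about equally far along at the transition state of the nitro-bearing carbon at terminal nitrogen path. Turning to the other pairing, N3-C4 at the transition state of the nitro-bearing carbon at substituted nitrogen path, 1.99 Å, is shorter than N6-C1, 2.16 Å.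

What of the charges on the atoms that make the new bonds? The two paths are about the same in the charge on N6 and the charge on N3, all at the transition state. On the alkene carbons, the calculation shows C1 with a charge of -0.12 e at the transition state of the nitro-bearing carbon at terminal nitrogen path and C4 with a charge of -0.06 e. The other path has C1 with a charge of -0.09 e at the transition state of the nitro-bearing carbon at substituted nitrogen path and C4 with a charge of -0.09 e.

And the barriers at the level of the geometries themselves? The barrier in electronic energy above the separated molecules at B3LYP-D3(BJ)/def2-SVP in the gas phase on the nitro-bearing carbon at substituted nitrogen path, 12.7 kcal/mol, and that on the nitro-bearing carbon at terminal nitrogen path, 12.8 kcal/mol, are about the same.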